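The bonds to be made and broken in this step carry their atom labels in the reaction `c1ccc([N+:6](=[CH2:4])[O-:7])cc1.C[C:1]#[CH:2]>>C[C:1]1=[CH:2][CH2:4][N:6](c2ccccc2)[O:7]1`. The step drawn here, read from left to right, is a 1,3-dipolar cycloaddition of a nitrone to an alkyne. The nitrone holds its reacting unit in the chain of C4, N6 and O7: C4 is a methylene end with two hydrogens and no other substituent, N6 carries a phenyl ring and a formal positive charge, and O7 is a terminal oxygen with a formal negative charge. C4-N6 is drawn as a double bond and N6-O7 as a single bond. The alkyne is propyne: C1 bears a methyl group, C2 bears one hydrogen, and the two are joined by the triple bond C2-C1. The atoms that meet are the two ends of the nitrone chain, C4 and O7, and the two alkyne carbons, C2 and C1. Two bonds form: C4-C2 closes between the methylene carbon and the hydrogen-bearing alkyne carbon, and O7-C1 closes between the oxygen and the methyl-bearing alkyne carbon. No bond breaks outright. C4-N6 drops to a single bond, and C2-C1 drops to a double bond. New in the product `C[C:1]1=[CH:2][CH2:4][N:6](c2ccccc2)[O:7]1` is a neutral five-membered ring of C1, C2, C4, N6 and O7, with C2-C1 as its ring double bond; C1 now bears O7 as well as the methyl group, C4 is a ring methylene bonded to C2, and N6 is an uncharged ring nitrogen that keeps its phenyl ring. Barriers from the separated molecules, in electronic energy, in the gas phase, on geometries optimised at B3LYP-D3(BJ)/def2-SVP. From B3LYP-D3(BJ)/def2-SVP to B3LYP-D3(BJ)/def2-TZVP this step's barrier goes from 5.3 kcal/mol to 9.2 kcal/mol: by +3.9 kcal/mol. The 194 steps of its class computed alike show +4.6 kcal/mol in the median for that change, eight of ten between +3.8 kcal/mol and +5.4 kcal/mol: this step lies inside that span. In eight of ten or more of these steps the class's median, added to the barrier at B3LYP-D3(BJ)/def2-SVP, gave the barrier at B3LYP-D3(BJ)/def2-TZVP to within 0.8 kcal/mol: on a next step of the class computed alike allow for that much. Tried on this step: 9.9 kcal/mol expected, 9.2 kcal/mol found at B3LYP-D3(BJ)/def2-TZVP: off by 0.7 kcal/mol, inside the allowance.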